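Look at the two molecules as drawn before you think of any energy. In `Clc1ccc([CH:6]=[N+:7]=[N-:9])cc1` the carbon C6 bears one hydrogen and the para-chlorophenyl ring, and it is joined to N7, which is joined to the terminal N9. In `COC(=O)[C:2]#[C:4]C(F)(F)F` the triple bond C2-C4 has the ester group on C2 and the trifluoromethyl group on C4. Which bonds are new? C6-C2 forms and N9-C4 forms, and the reacting atoms make a ring of five atoms at the transition state. The product is `COC(=O)[C:2]1=[C:4](C(F)(F)F)[N:9]=[N:7][C@@H:6]1c1ccc(Cl)cc1`.

What would you expect from these structures? The forecaster reasoned that C6 is the nucleophilic end of the dipole and that two strong acceptors on the alkyne should keep the climb small. It thought that the aryl group would take away some nucleophilic character at C6. For the reaction energy the forecaster argued that trading a triple bond and the diazo unit for two new single bonds in a ring should release much energy, and it reasoned that the saturated ring carbon would cap the gain.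

Now you need a convention: what follows is electronic energy at ωB97M-V/def2-TZVP on geometries from B3LYP-D3(BJ)/def2-SVP in the gas phase wherever nothing else is named, with each barrier counted from the separated molecules. The saddle point comes with a barrier in electronic energy above the separated molecules at ωB97M-V/def2-TZVP//B3LYP-D3(BJ)/def2-SVP in the gas phase that comes to 5.3 kcal/mol. The blind forecast of 8.0 kcal/mol for the barrier in electronic energy above the separated molecules at ωB97M-V/def2-TZVP//B3LYP-D3(BJ)/def2-SVP in the gas phase was 2.7 kcal/mol too high. The product side shows a -59.4 kcal/mol reaction energy in electronic energy between the separate, relaxed molecules of the two sides at ωB97M-V/def2-TZVP//B3LYP-D3(BJ)/def2-SVP in the gas phase. On this energy, the blind forecast of -48.0 kcal/mol for the reaction energy in electronic energy between the separate, relaxed molecules of the two sides at ωB97M-V/def2-TZVP//B3LYP-D3(BJ)/def2-SVP in the gas phase was 11.4 kcal/mol too high.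

Is that the only number you can call the barrier? Walk through the kinds of energy. Zero-point energy is the vibrational energy that a molecule keeps even in its lowest vibrational state. With it included, the calculation has a barrier in electronic energy with zero-point energy above the separated molecules at ωB97M-V/def2-TZVP//B3LYP-D3(BJ)/def2-SVP in the gas phase that comes to 6.1 kcal/mol. As enthalpy you get a barrier in enthalpy above the separated molecules at ωB97M-V/def2-TZVP//B3LYP-D3(BJ)/def2-SVP in the gas phase that comes to 5.8 kcal/mol. The harmonic free energy is next, with a barrier in free energy (harmonic, 1 atm) above the separated molecules at ωB97M-V/def2-TZVP//B3LYP-D3(BJ)/def2-SVP in the gas phase that comes to 20.4 kcal/mol. Treat the low modes differently and you read a barrier in free energy (low modes after Grimme, 1 atm) above the separated molecules at ωB97M-V/def2-TZVP//B3LYP-D3(BJ)/def2-SVP in the gas phase that comes to 21.3 kcal/mol. Change the standard state and you find a barrier in free energy (low modes after Grimme, 1 M) above the separated molecules at ωB97M-V/def2-TZVP//B3LYP-D3(BJ)/def2-SVP in the gas phase that comes to 19.4 kcal/mol.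

And from where do you count? The two partners form a complex, and from that zero the same saddle point has a barrier in electronic energy above the complex of the two partners at ωB97M-V/def2-TZVP//B3LYP-D3(BJ)/def2-SVP in the gas phase that comes to 12.6 kcal/mol.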